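`CO[C:4](C)=[C:5]=O.C1C[CH:6]=[CH:1]O1`

On the ketene carbon C4 sit a methoxy group and a methyl group, and its neighbour C5 carries the ketene oxygen; in the other partner the ring oxygen sits directly on C1 and a ring methylene group sits on C6, and each of those two carbons bears one hydrogen: `CO[C:4](C)=[C:5]=O.C1C[CH:6]=[CH:1]O1>>CO[C@@:4]1(C)[C:5](=O)[C@@H:6]2CCO[C@H:1]12`. The step drawn here, read from left to right, is a [2+2] cycloaddition of a ketene with an alkene to a cyclobutanone.

Take the ketene partner. C4 and C5 are joined by a double bond, and C5 is joined to its oxygen by a second double bond, so C5 has two neighbours and carries neither a hydrogen nor a carbon group of its own. C4 has no hydrogen: methoxy, methyl and C5 are its three neighbours. The other partner is a cyclic enol ether, a five-membered ring of one oxygen and four carbons, with its double bond between C6 and C1. C6 is bonded to a methylene group, which leads through a second methylene group back to the ring oxygen.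

Two bonds form, and they join the partners at both ends. C4-C1 forms between the carbon bearing methoxy and methyl and the carbon on the ring oxygen. C5-C6 forms between the central ketene carbon and the other alkene carbon. C4-C5 drops to a single bond, and C6-C1 drops to a single bond. No bond breaks.

New in the product is a four-membered ring of C4, C5, C6 and C1, fused to the five-membered ring along C6-C1. C5 is now a ring ketone carbon, and C4 is a ring carbon with methoxy and methyl and no hydrogen. C1 and C6 each bear one hydrogen, and C4, C6 and C1 are drawn with defined configuration.

On geometries from B3LYP-D3(BJ)/def2-SVP throughout: electronic energies in the gas phase, with barriers from the complex of the two partners. From the separated molecules this step's barrier at M06-2X/def2-TZVP reads 1.8 kcal/mol; they first bind to a complex 4.0 kcal/mol below them, and from that complex the barriers here are counted. 5.8 kcal/mol at M06-2X/def2-TZVP, 6.4 kcal/mol at ωB97M-V/def2-TZVP: this step's barrier moves by +0.6 kcal/mol between the two. Its class, 94 steps computed alike, has a median of 0.0 kcal/mol for that change, with eight of ten from -0.6 kcal/mol to +0.6 kcal/mol: this step lies at the upper edge of that span. The class's median move, 0.0 kcal/mol, is small: what counts on a next step of this class computed alike is the allowance: the barrier at M06-2X/def2-TZVP with the median added came within 0.6 kcal/mol of the barrier at ωB97M-V/def2-TZVP in eight of ten or more of these steps. For this step the sum is 5.8 kcal/mol and the barrier at ωB97M-V/def2-TZVP 6.4 kcal/mol: 0.6 kcal/mol apart, within the allowance; with nothing added the two barriers lie 0.6 kcal/mol apart; this step is itself among the 94 steps counted.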